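Two hydroxyl groups and a formyl group sit on or next to the reacting carbons of the reactant `O/[CH:9]=[C:5](\O)[CH:1]=[O:3]`, and the product as drawn is `O[C@H:9]1[O:3][CH:1]=[C:5]1O`. The bonds that change in this step: a carbon-oxygen bond forms, a carbon-carbon single bond becomes a double bond, a carbon-carbon double bond becomes a single bond and a carbon-oxygen double bond becomes a single bond; the members of its class, steps that start from one molecule, drawn from a public data set and recomputed here, share this pattern. Membership goes by the changing bonds and by which of them share an atom, not by what else the molecule bears; the largest member has 9 non-hydrogen atoms. The reactant is an open chain of three carbons. C9 and C5 are joined by a double bond, and each of them bears one hydroxyl group. As drawn, these two hydroxyl groups stand on the same side of that double bond, and the formyl group shares its side with the hydrogen on C9. C5 carries the formyl carbon C1, which bears a hydrogen and is doubly bonded to O3. The new bond C9-O3 forms between this carbonyl oxygen and the other end of the chain. C5-C9 drops to a single bond, C5-C1 rises to a double bond and C1-O3 drops to a single bond. At the saddle point C9, C5, C1 and O3 form a ring of four atoms. New in the product is a ring of four atoms with one oxygen in it. C9 is now a stereocentre, drawn in one configuration, and bears its hydroxyl group, a hydrogen and the ring oxygen O3. Gas phase, electronic energies, barriers from the minimum at the reactant end of the path; the geometries come from B3LYP-D3(BJ)/def2-SVP. At B3LYP/def2-SVP this step's barrier is 46.4 kcal/mol, at B3LYP-D3(BJ)/def2-SVP 46.5 kcal/mol: a move by +0.1 kcal/mol. Eight of ten of the 123 steps of its class computed alike show a move between -0.2 kcal/mol and +0.7 kcal/mol, with a median of +0.3 kcal/mol: this step lies inside that span. +0.3 kcal/mol: so small is the class's median move between B3LYP/def2-SVP and B3LYP-D3(BJ)/def2-SVP; for a next step of this class computed alike the allowance is what matters, 0.5 kcal/mol around the barrier at B3LYP/def2-SVP with the median added; eight of ten or more of the counted steps lay inside. With nothing added this step's barriers at B3LYP/def2-SVP and at B3LYP-D3(BJ)/def2-SVP lie 0.1 kcal/mol apart; the class's median added gives a sum of 46.7 kcal/mol, 0.2 kcal/mol away: within the allowance; here the barrier at B3LYP/def2-SVP taken as it is lies nearer than the sum. This step belongs to the 123 steps counted.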